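What did the forecaster have in front of it, and what was withheld? It had the two drawn structures, `C[c:5]1[cH:9]c([NH2:2])[cH:7][nH:1]1` and `CC(=N)C=C1[CH-][NH2+]1`, the bonds that change, and the method. It had no energy, no distance and no bond order.

What can anybody read off the drawings? The reactant is a five-membered ring that holds N1, with a methyl group on C5 and an amino group, N2, on the carbon next to C7. In the product C7-N1 breaks and N2-C7 forms. A three-membered ring closes from N2, C7 and the carbon that bears the amino group. The rest of the old ring is an open chain ending in an imine at C5 and N1. The product is drawn with a positive charge on N2 and a negative charge on C7.

How did the reasoning go from there? The forecaster reasoned that the step would cost the stabilization of the five-membered ring. It expected a further cost from the small ring and from separated charges that nothing would screen. On that count the barrier should be very high. The forecaster pictured C7 passing from one nitrogen to the other through a tight triangle. It expected that the old bond would have to stretch a long way before the new one could find overlap. The forecaster argued that so costly a reaction would push the saddle point toward the product, so that the new bond should stand only a little beyond its finished length.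

Where do the two bonds stand at the saddle point? The calculation gives 1.86 Å for N2-C7 and 2.62 Å for C7-N1 at the transition state. What are the reference lengths? The breaking bond starts from a C7-N1 distance of 1.39 Å at the reactant end of the path, and the forming bond ends at an N2-C7 distance of 1.54 Å at the product end of the path.

How far has each bond changed? A convention is needed here: bond orders are Wiberg bond orders in the IAO basis and charges are IAO charges, at B3LYP-D3(BJ)/def2-SVP. By that count, the calculation finds that C7-N1 stands at 91% of its change in bond order at the transition state, while N2-C7 stands at 60% of its change in bond order. As for the sequence, along the path N2-C7 lags behind C7-N1, and the path runs in one stage.

How high is the climb? The convention again: barriers are counted from the minimum at the reactant end of the path; unless something else is named they are given in electronic energy, in the gas phase, at ωB97M-V/def2-TZVP//B3LYP-D3(BJ)/def2-SVP. The calculation gives a 94.4 kcal/mol barrier in electronic energy above the minimum at the reactant end of the path at ωB97M-V/def2-TZVP//B3LYP-D3(BJ)/def2-SVP in the gas phase. What lies on the other side? The calculation gives a reaction energy of 89.8 kcal/mol in electronic energy between the minima at the two ends of the path at ωB97M-V/def2-TZVP//B3LYP-D3(BJ)/def2-SVP in the gas phase.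

Now the guesses, item by item. On the height: the blind forecast of 78.0 kcal/mol for the barrier in electronic energy above the minimum at the reactant end of the path at ωB97M-V/def2-TZVP//B3LYP-D3(BJ)/def2-SVP in the gas phase came out 16.4 kcal/mol too low. On the place of the saddle point along the path: the blind forecast that the transition state would be late holds: this is a late transition state. On the forming bond: the blind forecast of 1.75 Å for N2-C7 at the transition state came out 0.11 Å too short, which counts as a hit. On the breaking bond: the forecast of 2.10 Å for C7-N1 came out 0.52 Å too short.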